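Start with what sits around the reacting atoms. One partner is acetaldehyde, `C[CH:2]=[O:9]`: its carbonyl carbon C2 carries a methyl group and one hydrogen, and is doubly bonded to O9. The other partner is `CC(N)[CH:6](N)[OH:8]`. Its carbon C6 carries four different things: an amino group, the hydroxyl oxygen O8 with its hydrogen H8, the hydrogen H6, and a neighbouring carbon that bears a methyl group and a second amino group. The products are ethanol, `CCO`, and the amide `CC(N)C(N)=O`.

Two hydrogens change hands. C6-H6 breaks and C2-H6 forms, which moves H6 from carbon to carbon. O8-H8 breaks and O9-H8 forms, which moves H8 from oxygen to oxygen. Along with that, C6-O8 rises to a double bond and C2-O9 drops to a single bond. At the transition state the reacting atoms make a ring of six atoms.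

What would one expect from the drawing alone? The forecaster reasoned that such a cyclic arrangement should let both hydrogens cross through one transition state, so the path should run in one stage. The forecaster argued that the lone pairs of the amino and hydroxyl groups on C6 should make H6 easier to release, and that the stable amide being formed should bring the barrier below what an uncatalysed transfer of this kind would usually cost. On the sequence, the forecaster thought that moving a proton between two oxygens should be cheap, so O8-H8 was expected to change before C6-H6. The forecaster judged the carbon-to-carbon transfer to be the hardest part, and it reasoned that H6 should sit about midway at the top, which would make the transition state central.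

Now to the computed path. Two conventions are needed: energies are given in electronic energy at B3LYP-D3(BJ)/def2-SVP in the gas phase, unless something else is named, and a barrier is counted from the complex of the two partners. Also, the bond orders are of Wiberg's kind, in the IAO basis and the charges are IAO charges.

A good place to look at the six-atom ring is on the way up the hill, where both hydrogens can be checked against their old and new partners: at 49% of the stretch of the path in which the bonds change the electronic energy at B3LYP-D3(BJ)/def2-SVP in the gas phase is 23.1 kcal/mol above the complex of the two partners, with C2-H6 at 1.49 Å (bond order 0.26), O9-H8 at 1.41 Å (0.22), C6-H6 at 1.20 Å (0.66), O8-H8 at 1.02 Å (0.65).

Where is the top of the hill? In the calculation, the transition state comes at 57% of the stretch of the path in which the bonds change. The climb to that point is a barrier in electronic energy above the complex of the two partners at B3LYP-D3(BJ)/def2-SVP in the gas phase that comes to 25.5 kcal/mol. Single-point energies on the same geometries give a barrier in electronic energy above the complex of the two partners at ωB97M-V/def2-TZVP//B3LYP-D3(BJ)/def2-SVP in the gas phase that comes to 31.3 kcal/mol. As for the height, the blind forecast of 27.0 kcal/mol for the barrier in electronic energy above the complex of the two partners at B3LYP-D3(BJ)/def2-SVP in the gas phase was 1.5 kcal/mol too high, which counts as a hit.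

Concerning the location of the saddle point, the blind forecast that the transition state would be central holds: judged by how far the bond changes have come, the transition state is central.

Which of the two old bonds lets go when? For the carbon-bound hydrogen, C6-H6 is half changed at 57% of the stretch of the path in which the bonds change. For the hydroxyl hydrogen, O8-H8 is half changed at 61% of that stretch. The blind forecast that O8-H8 would change before C6-H6 along the path does not hold: along the path C6-H6 and O8-H8 change together.

What remains is the product end, where the thing to check is how H6 and H8 stand to C2 and O9, and what is left of their old contacts: at 97% of the stretch of the path in which the bonds change the electronic energy at B3LYP-D3(BJ)/def2-SVP in the gas phase is 0.1 kcal/mol below the complex of the two partners, with C2-H6 at 1.11 Å (bond order 0.89), O9-H8 at 0.98 Å (0.73), C6-H6 at 1.85 Å (0.05), O8-H8 at 1.53 Å (0.14).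

On the overall shape of the path, the blind forecast that the path would run in one stage holds: the path runs in one stage.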